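`o1[cH:3][cH:2][cH:7][cH:6]1.O=C/[CH:9]=[CH:1]/Cl`

I start with the bonds. C3-C9 forms. C6-C1 forms. These are the only two new bonds, and no bond breaks outright.

The partners are the furan `c1ccoc1` and the chloro-substituted enal `O=C/C=C/Cl`. With labels the whole step is `o1[cH:3][cH:2][cH:7][cH:6]1.O=C/[CH:9]=[CH:1]/Cl>>O=C[C@H:9]1[C@@H:3]2O[C@@H:6]([CH:7]=[CH:2]2)[C@@H:1]1Cl`. In the furan, C3 and C6 are the two carbons next to the ring oxygen. C2 and C7 lie between them. In the enal, C9 bears the aldehyde group and C1 bears the chlorine.

Now the rest of the bookkeeping. C3-C2 drops to a single bond. C7-C6 drops to a single bond. C2-C7 rises to a double bond. C9-C1 drops to a single bond. The product `O=C[C@@H:9]1[C@@H:1](Cl)[C@@H:6]2[CH:7]=[CH:2][C@H:3]1O2` keeps the oxygen as a bridge from C3 to C6.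

At the saddle point the reacting atoms form a ring of six atoms. The approach is endo, and the enal is s-cis. I take that as given and move on.

How high is the barrier? What does the step give back? And how does each number depend on the level that is named with it? Before any energy I fix the convention: barriers are counted from the separated molecules; unless something else is named they are given in electronic energy, in the gas phase, at B3LYP-D3(BJ)/def2-SVP. That level is also the one at which the saddle point and the minima on both sides were optimised. Every other level is a single point on those structures.

The geometry's own level comes up with a 15.3 kcal/mol barrier in electronic energy above the separated molecules at B3LYP-D3(BJ)/def2-SVP in the gas phase. For the whole step it has a reaction energy of -6.2 kcal/mol in electronic energy between the separate, relaxed molecules of the two sides at B3LYP-D3(BJ)/def2-SVP in the gas phase.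

I keep the name and take the other basis set. The result is a 19.0 kcal/mol barrier in electronic energy above the separated molecules at B3LYP-D3(BJ)/def2-TZVP//B3LYP-D3(BJ)/def2-SVP in the gas phase. As a shift, set against B3LYP-D3(BJ)/def2-SVP, B3LYP-D3(BJ)/def2-TZVP//B3LYP-D3(BJ)/def2-SVP raises the barrier, counted from the separated molecules, by 3.7 kcal/mol, both in electronic energy in the gas phase. Alongside it stands a reaction energy of -1.6 kcal/mol in electronic energy between the separate, relaxed molecules of the two sides at B3LYP-D3(BJ)/def2-TZVP//B3LYP-D3(BJ)/def2-SVP in the gas phase.

Next name on my list. Here I find a 20.0 kcal/mol barrier in electronic energy above the separated molecules at M06-2X/def2-TZVP//B3LYP-D3(BJ)/def2-SVP in the gas phase. Set against B3LYP-D3(BJ)/def2-SVP, M06-2X/def2-TZVP//B3LYP-D3(BJ)/def2-SVP raises the barrier, counted from the separated molecules, by 4.7 kcal/mol, both in electronic energy in the gas phase. The step itself comes with a reaction energy of -7.5 kcal/mol in electronic energy between the separate, relaxed molecules of the two sides at M06-2X/def2-TZVP//B3LYP-D3(BJ)/def2-SVP in the gas phase.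

Next again. This single point yields a 15.1 kcal/mol barrier in electronic energy above the separated molecules at PBE0-D3(BJ)/def2-TZVP//B3LYP-D3(BJ)/def2-SVP in the gas phase. Set against B3LYP-D3(BJ)/def2-SVP, PBE0-D3(BJ)/def2-TZVP//B3LYP-D3(BJ)/def2-SVP moves the barrier, counted from the separated molecules, by 0.1 kcal/mol, which counts as about the same, both in electronic energy in the gas phase. It goes with a reaction energy of -11.5 kcal/mol in electronic energy between the separate, relaxed molecules of the two sides at PBE0-D3(BJ)/def2-TZVP//B3LYP-D3(BJ)/def2-SVP in the gas phase.

One name is left, with two basis sets. I take them in turn. For the one, set against B3LYP-D3(BJ)/def2-SVP, ωB97X-D/def2-SVP//B3LYP-D3(BJ)/def2-SVP raises the barrier, counted from the separated molecules, by 2.9 kcal/mol, both in electronic energy in the gas phase. For the other, set against B3LYP-D3(BJ)/def2-SVP, ωB97X-D/def2-TZVP//B3LYP-D3(BJ)/def2-SVP raises the barrier, counted from the separated molecules, by 6.6 kcal/mol, both in electronic energy in the gas phase.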